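`N([C@@H]1CCCC[C@H]1N([C:3]([O:6][C:2]([CH3:4])(C)C)=[O:8])c1c(OC)c(=O)c1=O)S(=O)(c1ccc(cc1)C)=O`

The forecaster thought of the tertiary carbon C2 on seeing this reaction: `N([C@@H]1CCCC[C@H]1N([C:3]([O:6][C:2]([CH3:4])(C)C)=[O:8])c1c(OC)c(=O)c1=O)S(=O)(c1ccc(cc1)C)=O>>O=c1c(c(N([C:3]([OH:8])=[O:6])[C@@H]2CCCC[C@H]2NS(c2ccc(cc2)C)(=O)=O)c1=O)OC.C[C:2](=[CH2:4])C`. The reaction is a loss of isobutene from a tert-butyl carbamate. As drawn, O8-H4 forms, while O6-C2 and C4-H4 break. C3 bears both O8 and O6, and H4 sits on the methyl carbon C4. The carbamate nitrogen also bears a cyclohexane ring and a four-membered ring with two ring carbonyls.

The forecaster reasoned that C2 would stabilise positive charge well. O6-C2 should therefore stretch well beyond a normal single bond and ahead of the hydrogen transfer. The forecaster pictured a transition state like a tight ion pair of a tert-butyl cation and a carbamate anion. The negatively charged O8 would then pluck H4 from the cation-like fragment, and H4 should sit roughly at the centre of its transfer or slightly nearer to O8.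

For the barrier, the forecaster argued from the substituents on nitrogen. The electron-poor four-membered ring should make the nitrogen a poor donor into the carbamate. The forecaster concluded that the departing carbamate would be a better leaving group and would bear its negative charge more easily. That should lower the barrier. O8 should become a little less basic, but the forecaster judged the breaking of the carbon-oxygen bond to count for more.

Gas-phase electronic energy is meant, counted from the reactant-side minimum. OrbMol v2 (a neural network potential) yielded the energies and structures. The potential approximates ωB97M-V with def2-TZVPD. The electronic energies were corrected by a small network trained on similar steps at the potential's target DFT level. The computation shows a barrier that comes to 36.5 kcal/mol. The blind forecast of 36.0 kcal/mol for the barrier ended up 0.5 kcal/mol too low. The step as a whole carries an energy of reaction of 10.7 kcal/mol between the path's two minima, with the products still together as one complex. One starting conformer stands behind the barrier.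

Now the carbon-oxygen bond that breaks. The optimised reactant has O6-C2 at 1.48 Å at the reactant end of the path, and the saddle point shows O6-C2 at 2.32 Å in the transition structure. The forecast of 2.40 Å for O6-C2 proved 0.08 Å too long. Bond orders are of Wiberg's kind, from GFN2-xTB. The saddle point carries an O6-C2 bond order of 0.12. Around C3 and C2, the same structure has a C3-O8 bond order of 1.41, a C3-O6 bond order of 1.46 and a C2-C4 bond order of 1.36.

Attention then turns to H4. The reactant has C4-H4 of length 1.09 Å at the start of the path, and the saddle point has C4-H4 at 1.23 Å in the transition structure. Its bonding there comes out as a C4-H4 bond order of 0.57 and an O8-H4 bond order of 0.23. In the product, the calculation places O8-H4 at 0.98 Å at the end of the path. The saddle point shows an O8-H4 separation of 1.47 Å. The forecast of 1.30 Å for O8-H4 turned out 0.17 Å too short. By both length and bond order, H4 sits nearer to C4 than to O8, earlier in its transfer than the forecaster guessed. Zero-point energy is left out of the electronic energies, while a hydrogen moves in this step. Not drawn is a hydrogen bond at all three points, from a hydrogen on nitrogen to O6.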